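Shown only `C[C:2](C)(/[CH:8]=[CH:6]/c1ccc(F)cc1)[S:1][C:4]#[N:3]>>C[C:2](C)=[CH:8][C@@H:6](c1ccc(F)cc1)[N:3]=[C:4]=[S:1]`, where does the eye go? The forecaster reasoned that S1 would leave the tertiary carbon C2 along a bond that was already weak.

The step drawn here, read from left to right, is a [3,3]-sigmatropic rearrangement of an allylic cyanate or thiocyanate to an isocyanate or isothiocyanate.

What can be read off the drawing with certainty? S1 sits on C2, which bears two methyl groups, and C4 is joined to N3 by a triple bond. C6 shares a double bond with C8 and bears the fluorophenyl ring. S1-C2 breaks and N3-C6 forms. C2-C8 rises to a double bond, C8-C6 drops to a single bond, C4-S1 rises to a double bond and N3-C4 drops to a double bond. The ring of the transition state has six atoms: S1, C2, C8, C6, N3 and C4.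

What should all this mean for the climb? The forecaster argued that the new double bond at C2 would be stabilized by its substituents. It reasoned that the fluorophenyl ring would stabilize the other end at C6. It concluded that both ends should ease the climb, compared with an unsubstituted allyl system. The forecaster pictured a transition state with the breaking bond stretched beyond its normal length and the forming bond still long. It judged that this transition state should stand central on the path. The forecaster guessed a figure for the barrier and a length for each of the two bonds.

Each of these claims needs its own test, and the geometry comes first. The breaking bond opens with S1-C2 at 1.93 Å at the reactant end of the path. The optimised structure then has S1-C2 at 3.02 Å at the transition state. The forecast of 2.60 Å for S1-C2 proved 0.42 Å too short.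

And the forming bond? The same structure carries N3-C6 at 2.18 Å. The forecast of 2.30 Å for N3-C6 proved 0.12 Å too long, which counts as a hit. The path closes on N3-C6 at 1.45 Å at the product end of the path.

Energy is the next thing to pin down, and a convention has to be fixed for it: unless something else is named, an energy here is a free energy (low modes after Grimme, 1 M) at B3LYP-D3(BJ)/def2-TZVP on geometries from B3LYP-D3(BJ)/def2-SVP in the gas phase and a barrier is counted from the reactant at its lowest located minimum. Does the step pay at all? For the balance between its two ends the calculation gives a -3.7 kcal/mol reaction energy at B3LYP-D3(BJ)/def2-TZVP//B3LYP-D3(BJ)/def2-SVP in the gas phase, in free energy (low modes after Grimme, 1 M), between the reactant and the product, each at its lowest located minimum. How high is the pass between them? The answer is a barrier of 12.8 kcal/mol at B3LYP-D3(BJ)/def2-TZVP//B3LYP-D3(BJ)/def2-SVP in the gas phase, in free energy (low modes after Grimme, 1 M), above the reactant at its lowest located minimum. The blind forecast of 24.0 kcal/mol for the barrier in free energy (low modes after Grimme, 1 M) above the reactant at its lowest located minimum at B3LYP-D3(BJ)/def2-TZVP//B3LYP-D3(BJ)/def2-SVP in the gas phase proved 11.2 kcal/mol too high.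

Lengths and energies still leave open how the electrons are shared out at the top, so bond orders must be asked for. Here by bond order is meant the Wiberg bond order in the IAO basis, by charge the IAO charge, at B3LYP-D3(BJ)/def2-SVP. The two bonds in question show N3-C6 with a bond order of 0.28 at the transition state and S1-C2 with a bond order of 0.12. Around C4 the structure has C4-S1 with a bond order of 1.56 and N3-C4 with a bond order of 2.36. In the carbon chain stand C2-C8 with a bond order of 1.58 and C8-C6 with a bond order of 1.30.

What about the charges, atom by atom? The path opens with S1 with a charge of 0.18 e at the reactant end of the path and reaches S1 with a charge of -0.11 e at the transition state. At the nitrogen end the values are N3 with a charge of -0.24 e at the reactant end of the path and N3 with a charge of -0.35 e at the transition state. The carbon that loses the sulfur has C2 with a charge of 0.03 e at the reactant end of the path and C2 with a charge of 0.13 e at the transition state. The carbon that gains the nitrogen has C6 with a charge of -0.12 e at the reactant end of the path and C6 with a charge of 0.01 e at the transition state.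

One question remains: how far has each bond come at the top? S1-C2 has covered 86% of the way to its product bond order. N3-C6 has covered 29% of the way to its product bond order. At the transition state, S1-C2 is further along than N3-C6, which the calculation expresses as a synchronicity of 0.50 at the transition state. Along the path the bonds change in one stage. On average the two forming and breaking bonds stand at 57% of their change in bond order at the transition state. The blind forecast that the transition state would be central holds: the saddle point is central. On the same geometries the more reliable ωB97M-V/def2-TZVP puts this step's barrier 8.9 kcal/mol higher than B3LYP-D3(BJ)/def2-TZVP does.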